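The forecaster had before it the two drawn structures, the list of bonds that change, and the level and medium of the intended calculation; no energy, no distance and no bond order was available to it. The reactant `C=[C:2]([C:1](C)=O)/[C:5](O)=[CH:8]\O` carries an acetyl group on C2, and C2 is also the inner carbon of a terminal methylene double bond. C2 is joined to C5, which bears a hydroxyl group, and C5 is doubly bonded to C8, which bears the second hydroxyl group and one hydrogen. In the product `C=[C:2]=[C:5](O)[CH:8](O)[C:1](C)=O` the acetyl carbon C1 sits on C8. Written with labels, the step is `C=[C:2]([C:1](C)=O)/[C:5](O)=[CH:8]\O>>C=[C:2]=[C:5](O)[CH:8](O)[C:1](C)=O`. The C1-C8 bond forms and the C1-C2 bond breaks. C5-C2 rises to a double bond, and C5-C8 drops to a single bond. C2 thereby becomes the middle carbon of a cumulated pair of double bonds. The reacting atoms C1, C2, C5 and C8 close a ring of four atoms at the transition state.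

The forecaster reasoned that the migrating carbon would have to bridge C2 and C8 at once. It thought the bonding to both ends would be poor, so that both partial bonds should be stretched beyond ordinary single-bond length. The forecaster argued that thermal shifts of this kind should be intrinsically difficult. It also expected the hydroxyl-bearing fragment to donate toward the departing acyl carbon, which should temper the cost to some degree. The forecaster judged that the cumulated product would lie above the reactant in energy. From this it inferred that the transition state should lie toward the product side, and that the forming bond should be the shorter of the two.

The geometry of the saddle point comes before any energy. The optimised transition structure has a single imaginary frequency of 708i cm-1, and the forming bond shows a C1-C8 distance of 1.76 Å at the transition state. On this contact, the forecast of 2.05 Å for C1-C8 was 0.29 Å too long. For reference, the finished bond has a C1-C8 distance of 1.54 Å at the product end of the path. The bond that the acetyl group gives up starts with a C1-C2 distance of 1.50 Å at the reactant end of the path and reaches a C1-C2 distance of 1.75 Å at the transition state. The forecast of 2.25 Å for C1-C2 was 0.50 Å too long. Both stretches take part in the imaginary mode: of the stretching of the two forming and breaking bonds in the imaginary mode, C1-C2 makes up 54%.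

How much bonding the acetyl carbon keeps to each end is a question for the bond orders. Here the bond orders are of Wiberg's kind, in the IAO basis and the charges are IAO charges, at B3LYP-D3(BJ)/def2-SVP. The analysis assigns C1-C8 with a bond order of 0.66 at the transition state and C1-C2 with a bond order of 0.63. The two bonds of the carbon chain that only change their order appear as C5-C2 with a bond order of 1.23 and C5-C8 with a bond order of 1.05. Expressed as progress, C1-C8 stands at 71% of its change in bond order, whereas C1-C2 stands at 40% of its change in bond order. The four changes combine to a synchronicity of 0.72 at the transition state, and on average the two forming and breaking bonds stand at 56% of their change in bond order at the transition state. As to where the saddle point lies along the path, the blind forecast that the transition state would be late does not hold: this is a central transition state.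

The charge on the migrating carbon is followed between the two points. C1 carries a charge of 0.39 e on C1 at the reactant end of the path and a charge of 0.31 e on C1 at the transition state.

The energies remain. Throughout, energies are given in electronic energy at M06-2X/def2-TZVP//B3LYP-D3(BJ)/def2-SVP in the gas phase, unless something else is named, and a barrier is counted from the minimum at the reactant end of the path. Between reactant and product the calculation finds a 15.8 kcal/mol reaction energy in electronic energy between the minima at the two ends of the path at M06-2X/def2-TZVP//B3LYP-D3(BJ)/def2-SVP in the gas phase. The climb to the four-atom ring comes out as a barrier of 67.8 kcal/mol in electronic energy above the minimum at the reactant end of the path at M06-2X/def2-TZVP//B3LYP-D3(BJ)/def2-SVP in the gas phase. Regarding that height, the blind forecast of 40.0 kcal/mol for the barrier in electronic energy above the minimum at the reactant end of the path at M06-2X/def2-TZVP//B3LYP-D3(BJ)/def2-SVP in the gas phase was 27.8 kcal/mol too low.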